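A: Here is the step: `C[C-:2]([CH:8]=[CH2:5])[N+:3](c1ccc(F)cc1)=[CH2:7]>>C[C:2]1=[CH:8][CH2:5][CH2:7][N:3]1c1ccc(F)cc1`. C7-C5 forms, joining the methylene end on nitrogen to the terminal carbon of the vinyl group. N3-C7 drops to a single bond, C8-C5 drops to a single bond, and C2-C8 rises to a double bond.

A: The step drawn here, read from left to right, is a 1,5-electrocyclisation of a C-vinyl azomethine ylide.

B: What sits on or next to the reacting atoms?

A: C2 carries a methyl group and N3 carries the fluorophenyl ring. C7 and C5 are both bare methylene ends, each with two hydrogens. The product has a five-membered ring.

B: So how close are the two ends at the saddle point, and how does that compare with the finished bond?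

A: The calculation finds C7-C5 measuring 2.51 Å at the transition state, against C7-C5 measuring 1.54 Å at the product end of the path.

B: Before we turn to bond orders and charges, what scale do we use?

A: Here charges are IAO charges and bond orders are Wiberg bond orders in the IAO basis, at B3LYP-D3(BJ)/def2-SVP.

B: How far has C7-C5 come, then?

A: The structure has C7-C5 with a bond order of 0.41 at the transition state, and C7-C5 has made 27% of its change in bond order. Along the backbone it also carries C2-C8 with a bond order of 1.45, N3-C7 with a bond order of 1.28 and C8-C5 with a bond order of 1.49.

B: And what happens to the charge at each end as they approach?

A: On the nitrogen side we have C7 with a charge of -0.34 e at the reactant end of the path, then C7 with a charge of -0.27 e at the transition state. On the vinyl side we have C5 with a charge of -0.36 e at the reactant end of the path, then C5 with a charge of -0.34 e at the transition state.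

B: Where does this structure lie between reactant and product?

A: The saddle point is early, and along the path the bonds change in one stage.

B: How high is the climb?

A: For the energies, the level is B3LYP-D3(BJ)/def2-TZVP//B3LYP-D3(BJ)/def2-SVP in the gas phase, the energies are given in electronic energy and a barrier is counted from the reactant at its lowest located minimum, unless something else is named. The calculation gives a barrier that comes to 11.9 kcal/mol above the reactant at its lowest located minimum, in electronic energy at B3LYP-D3(BJ)/def2-TZVP//B3LYP-D3(BJ)/def2-SVP in the gas phase.

B: And where does the step end?

A: It ends with a -36.9 kcal/mol reaction energy between the reactant and the product, each at its lowest located minimum, in electronic energy at B3LYP-D3(BJ)/def2-TZVP//B3LYP-D3(BJ)/def2-SVP in the gas phase.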